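`[H]/N=[C:5](/C)[CH2:4][CH:3](C)[NH2:9]`

Start with the bonds, and take them by their labels. C5-N9 forms. C4-C5 breaks, and C3-N9 breaks as well. C3-C4, drawn single in the reactant, rises to a double bond. Here is the whole step with its labels: `[H]/N=[C:5](/C)[CH2:4][CH:3](C)[NH2:9]>>C[CH:3]=[CH2:4].[H]/N=[C:5](/C)[NH2:9]`.

What does that mean for the molecule? In `[H]/N=[C:5](/C)[CH2:4][CH:3](C)[NH2:9]` the amino nitrogen N9 sits on C3, C3 is bonded to the methylene carbon C4, and C4 is bonded to the imine carbon C5. The amino group passes from C3 to C5, and the carbons C3 and C4 leave as propene, `[CH2:4]=[CH:3]C`. What stays is `[H]/N=[C:5](/C)[NH2:9]`, in which C5 carries both the imine nitrogen and N9. Which atoms take part at the saddle point? C3, C4, C5 and N9, and there the reacting atoms form a ring of four atoms.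

The saddle point and the minima on both sides of it were optimised at B3LYP-D3(BJ)/def2-SVP. The other levels are single points on those same structures. That leaves you with two open questions. How high is the barrier of this step? And by how much does the number differ when you read it at another level?

You need a convention before any energy is named: energies are given in electronic energy at B3LYP-D3(BJ)/def2-SVP in the gas phase, unless something else is named, and a barrier is counted from the minimum at the reactant end of the path.

Take the shift before the barriers themselves. For this saddle point the calculation finds that, in electronic energy in the gas phase, the change from B3LYP-D3(BJ)/def2-SVP to ωB97M-V/def2-TZVP//B3LYP-D3(BJ)/def2-SVP raises the barrier, counted from the minimum at the reactant end of the path, by 3.8 kcal/mol.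

Now the barriers, level by level, with the geometry's own level at the head of the row: with the saddle point and the minima on both sides kept as optimised at B3LYP-D3(BJ)/def2-SVP, the barrier in electronic energy above the minimum at the reactant end of the path in the gas phase comes to 73.5 kcal/mol at B3LYP-D3(BJ)/def2-SVP, 74.5 kcal/mol at B3LYP/def2-SVP and 77.3 kcal/mol at ωB97M-V/def2-TZVP.

What about the two ends of the path, reactant on one side, propene and its partner on the other? At the geometry's own level the step has a reaction energy of 9.9 kcal/mol in electronic energy between the minima at the two ends of the path at B3LYP-D3(BJ)/def2-SVP in the gas phase. The single points with the same basis set give a reaction energy of 8.8 kcal/mol in electronic energy between the minima at the two ends of the path at B3LYP/def2-SVP//B3LYP-D3(BJ)/def2-SVP in the gas phase. The remaining level in the row yields a reaction energy of 11.4 kcal/mol in electronic energy between the minima at the two ends of the path at ωB97M-V/def2-TZVP//B3LYP-D3(BJ)/def2-SVP in the gas phase.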